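`O=[C:6]([N:5]=[N+:3]=[N-:8])[c:2]1cc(F)cc(F)c1`

Which bonds have to be made and broken here? You can read C2-C6, N5-N3 and C2-N5 off the reaction as drawn: `O=[C:6]([N:5]=[N+:3]=[N-:8])[c:2]1cc(F)cc(F)c1>>[N:8]#[N:3].O=[C:6]=[N:5][c:2]1cc(F)cc(F)c1`. As drawn, from left to right, this step is a Curtius rearrangement.

What is the starting molecule? It is a benzoyl azide. A ring of six carbons carries the carbonyl carbon C6 at C2, and two fluorine atoms stand on the ring, each meta to C2. C6 has three neighbours: the ring carbon C2, a double-bonded oxygen, and N5. N5 is the inner end of a chain of three nitrogens, N5, N3 and N8, drawn with double bonds along it. N3 carries a formal positive charge and N8 a formal negative charge, while N5 is formally neutral.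

What has to change? C2-C6 breaks, and the ring leaves the carbonyl carbon. N5-N3 breaks, and the chain of nitrogens is cut in two. C2-N5 forms, and this is the one new single bond of the step: the ring now stands on nitrogen. C6-N5 rises to a double bond, and C6, still holding its oxygen, is now the centre of an isocyanate group. N3-N8, drawn double in the azide, becomes a triple bond, and that pair of atoms leaves as dinitrogen, with both formal charges gone. One molecule has become two, `N#N` and `O=C=Nc1cc(F)cc(F)c1`. The fluorine atoms and the other ring carbons are bystanders: their bonds are the same on both sides of the arrow.

Electronic energies in the gas phase, barriers from the reactant at its lowest located minimum; both levels on geometries from B3LYP-D3(BJ)/def2-SVP. This step's barrier is 41.3 kcal/mol at B3LYP-D3(BJ)/def2-SVP and 32.0 kcal/mol at ωB97M-V/def2-TZVP: it moves by -9.3 kcal/mol. For that change the class's median is -8.0 kcal/mol over 203 steps computed alike; eight of ten lie between -9.1 kcal/mol and -7.2 kcal/mol; this step lies under the lower end of that span. A next step of this class computed alike: its barrier at B3LYP-D3(BJ)/def2-SVP plus the class's median, give or take 1.1 kcal/mol, is what to expect at ωB97M-V/def2-TZVP: it held in eight of ten or more of these steps. Tried on this step: 33.3 kcal/mol expected, 32.0 kcal/mol found at ωB97M-V/def2-TZVP: off by 1.3 kcal/mol, outside the allowance.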